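`COCc1ccc(-[c:2]2[n:9][s:5][c:8](=O)[o:4]2)s1`

With C2-O4 and S5-C8 to be broken in `COCc1ccc(-[c:2]2[n:9][s:5][c:8](=O)[o:4]2)s1>>COCc1ccc([C:2]#[N+:9][S-:5])s1.O=[C:8]=[O:4]`, which molecules stand on each side, and what changes at the reacting atoms? The step drawn here, read from left to right, is a loss of carbon dioxide from a 1,3,4-oxathiazol-2-one to a nitrile sulfide. The reactant `COCc1ccc(-[c:2]2[n:9][s:5][c:8](=O)[o:4]2)s1` is a thiophene with two substituents, one on each carbon next to the ring sulfur: a methoxymethyl group on one, and on the other the five-membered ring of C2, N9, S5, C8 and O4, attached through C2. In that ring C2 carries a double bond to N9 and a single bond to O4, N9 is bonded to S5, and C8 stands between S5 and O4 with an unlabelled oxygen doubly bonded to it. The product side holds two separate molecules. One of them, `COCc1ccc([C:2]#[N+:9][S-:5])s1`, is a thiophene with the methoxymethyl group and a chain of three atoms, C2, N9 and S5, with a formal positive charge on N9 and a formal negative charge on the terminal S5. The other, `O=[C:8]=[O:4]`, is carbon dioxide, made up of C8, O4 and the unlabelled oxygen. No bond forms between atoms that were apart in the reactant. C8-O4 rises to a double bond, and C2-N9, double in the ring, is drawn triple on the product side. The comparison is of electronic energies in the gas phase; by reaction energy is meant the difference between the separate, relaxed molecules of the two sides; one set of geometries, optimised at B3LYP-D3(BJ)/def2-SVP, serves both levels. This step's reaction energy is 12.7 kcal/mol at B3LYP-D3(BJ)/def2-SVP and 21.3 kcal/mol at ωB97M-V/def2-TZVP: a shift of +8.6 kcal/mol. Over 261 counted steps of this class, the same change of level shifts the reaction energy by +7.5 kcal/mol in the median, by +6.1 kcal/mol to +9.0 kcal/mol in eight of ten; this step is among those counted and lies inside that span. With a further step of this class in hand, add 7.5 kcal/mol to its reaction energy at B3LYP-D3(BJ)/def2-SVP to estimate the one at ωB97M-V/def2-TZVP, allowing 1.5 kcal/mol, that span's farthest reach from its median; it is the shift's spread that the margin measures: how near either level comes to the true value is another matter. This step by the rule: 12.7 kcal/mol plus 7.5 kcal/mol comes to 20.2 kcal/mol; at ωB97M-V/def2-TZVP the calculation gives 21.3 kcal/mol, 1.1 kcal/mol away, inside the margin.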